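Student: I keep seeing several numbers for the barrier of one saddle point, so which one is "the barrier" of this ring opening?

Good question, and the answer starts with the bonds that have to change in `C[C:4]1=[CH:8][C@H:1](F)[O:9]1>>C[C:4](/[CH:8]=[CH:1]/F)=[O:9]`. O9-C1 breaks. O9-C4 rises to a double bond. C8-C1 rises to a double bond, and C4-C8 drops to a single bond. The reactant `C[C:4]1=[CH:8][C@H:1](F)[O:9]1` is a four-membered ring holding one oxygen and three carbons. C4 carries the methyl group and C1 carries the fluorine. In the product `C[C:4](=[O:9])/[CH:8]=[CH:1]/F`, C4 still carries its methyl group, now with O9 as a carbonyl oxygen, and the fluorine stands on C1 at the end of an open chain.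

As drawn, from left to right, this step is a four-electron ring opening of a 2H-oxete.

So what is open? How high is the saddle point between these two structures? What happens to that height when the kind of energy changes, and what happens when the level of theory changes?

We need one agreed starting point. Barriers are counted from the reactant at its lowest located minimum; unless something else is named they are given in electronic energy, in the gas phase, at ωB97M-V/def2-TZVP//B3LYP-D3(BJ)/def2-SVP. On that footing the calculation finds a barrier of 22.5 kcal/mol in electronic energy above the reactant at its lowest located minimum at ωB97M-V/def2-TZVP//B3LYP-D3(BJ)/def2-SVP in the gas phase.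

Now walk along the kinds of energy, one at a time, on this same saddle point. The next entry is a barrier of 21.2 kcal/mol in electronic energy with zero-point energy above the reactant at its lowest located minimum at ωB97M-V/def2-TZVP//B3LYP-D3(BJ)/def2-SVP in the gas phase. Beside it stands a barrier of 21.2 kcal/mol in enthalpy above the reactant at its lowest located minimum at ωB97M-V/def2-TZVP//B3LYP-D3(BJ)/def2-SVP in the gas phase.

The free energy of activation is the difference in free energy between the saddle point and the reactant, the quantity that enters the rate constant of a step.

For this opening the calculation has a barrier of 20.9 kcal/mol in free energy (harmonic, 1 atm) above the reactant at its lowest located minimum at ωB97M-V/def2-TZVP//B3LYP-D3(BJ)/def2-SVP in the gas phase. Handling the low modes in the other way gives a barrier of 21.1 kcal/mol in free energy (low modes after Grimme, 1 atm) above the reactant at its lowest located minimum at ωB97M-V/def2-TZVP//B3LYP-D3(BJ)/def2-SVP in the gas phase. The standard state is the last choice on this walk, and it brings a barrier of 20.9 kcal/mol in free energy (harmonic, 1 M) above the reactant at its lowest located minimum at ωB97M-V/def2-TZVP//B3LYP-D3(BJ)/def2-SVP in the gas phase and a barrier of 21.1 kcal/mol in free energy (low modes after Grimme, 1 M) above the reactant at its lowest located minimum at ωB97M-V/def2-TZVP//B3LYP-D3(BJ)/def2-SVP in the gas phase. The same move can be made on the level used for the geometries: going from electronic energy to free energy (low modes after Grimme, 1 M) at B3LYP-D3(BJ)/def2-SVP in the gas phase lowers the barrier, counted from the reactant at its lowest located minimum, by 1.5 kcal/mol.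

Next, hold the structures still and change only the method that prices them. On the geometries optimised at B3LYP-D3(BJ)/def2-SVP, the saddle point's and those of the minima on both sides, the barrier in electronic energy above the reactant at its lowest located minimum in the gas phase comes to 19.7 kcal/mol at B3LYP-D3(BJ)/def2-SVP, 25.6 kcal/mol at M06-2X/6-31G(d), 23.0 kcal/mol at PBE0-D3(BJ)/def2-SVP, 22.5 kcal/mol at ωB97X-D/6-311+G(d,p) and 22.5 kcal/mol at ωB97M-V/def2-TZVP. Take the methods one at a time. Set against B3LYP-D3(BJ)/def2-SVP, M06-2X/6-31G(d)//B3LYP-D3(BJ)/def2-SVP raises the barrier, counted from the reactant at its lowest located minimum, by 5.9 kcal/mol, both in electronic energy in the gas phase. Set against B3LYP-D3(BJ)/def2-SVP, PBE0-D3(BJ)/def2-SVP//B3LYP-D3(BJ)/def2-SVP raises the barrier, counted from the reactant at its lowest located minimum, by 3.3 kcal/mol, both in electronic energy in the gas phase. Set against B3LYP-D3(BJ)/def2-SVP, ωB97X-D/6-311+G(d,p)//B3LYP-D3(BJ)/def2-SVP raises the barrier, counted from the reactant at its lowest located minimum, by 2.8 kcal/mol, both in electronic energy in the gas phase.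

Finally, look at where the step leads, the open chain. The opening has a reaction energy in electronic energy between the minima at the two ends of the path at B3LYP-D3(BJ)/def2-SVP in the gas phase that comes to -24.8 kcal/mol. It also has a reaction energy in electronic energy between the minima at the two ends of the path at ωB97M-V/def2-TZVP//B3LYP-D3(BJ)/def2-SVP in the gas phase that comes to -20.5 kcal/mol.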